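Trust the drawings before anything else: `CN([CH:12]=[O:7])[C:14]1([OH:8])N[C:13]1(C)C` is the starting structure of the first reaction, and `C=[C:9](C(C)=O)[C:11]([OH:3])=[CH2:1]` is that of the second.

Check the left one atom by atom. It is an aziridine: a three-membered ring of C13, C14 and a nitrogen that carries a hydrogen. C13 bears two methyl groups. C14 bears the hydroxyl group with O8 and H8, and it also bears a nitrogen outside the ring. That outer nitrogen carries a methyl group and a formyl group, whose carbon is C12 and whose oxygen is O7. Ten heavy atoms, twelve hydrogens.

The other molecule has no ring anywhere. C11 carries the hydroxyl group on O3 and a double bond to the methylene end C1. C9 carries an acetyl group and a double bond to another methylene end, which has no label. The bond C11-C9 joins these two carbons, so the molecule is a diene that bears a ketone group. Eight heavy atoms, eight hydrogens, and no nitrogen at all.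

Now the right-hand sides, and the plain question of what has moved. The aziridine of the first reaction ends as `CN1[CH:12]([OH:7])[C:13](C)(C)N[C:14]1=[O:8]`. Read around the new ring: the methylated nitrogen, C12, C13, the nitrogen with its hydrogen, C14, and back to the methylated nitrogen. That is five atoms. C13-C14 breaks, and the three-membered ring is lost with it. C13-C12 forms and closes the five-membered ring. C13 keeps its two methyl groups and its bond to the ring nitrogen, so the dimethyl carbon has changed one neighbour for another. H8 changes hands too: O8-H8 breaks and O7-H8 forms. C14-O8 rises to a double bond, and C12-O7 drops to a single bond. The formyl carbon C12 ends up in the ring with a hydroxyl group and one hydrogen; C14 ends as a carbonyl carbon between two nitrogens, the centre of a cyclic urea. Does the count still work? Twelve hydrogens stand on the right as well, and ten heavy atoms. At the transition state the reacting atoms form a ring of six atoms: C12, O7, H8, O8, C14 and C13.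

The diene of the second reaction ends as `[H]/[O+:3]=[C-:11]\[CH2:1][C:9](=C)C(C)=O`. C9-C1 forms and C11-C9 breaks, so C1 now stands between C11 and C9. C11-O3 rises to a double bond, and C11-C1 drops to a single bond. C9 keeps its acetyl group and its unlabelled methylene end. C1, a methylene end at the start, is now a methylene link in the chain. C11 is left with two neighbours, C1 and O3, and the drawing puts a formal negative charge on C11 and a formal positive charge on O3, which still holds its hydrogen. The left side of the arrow shows no formal charges, so these two are new. Eight hydrogens and eight heavy atoms again: nothing has left. At the transition state three of the four named atoms form a ring, and a bond that changes lies outside it.

Lay the two arrows next to each other. Each takes one molecule to one molecule. Each makes one carbon-carbon bond and gives up another, and in each a carbon-oxygen bond rises to a double bond. The counts part there: two bonds form and two break on the aziridine side, one forms and one breaks on the diene side. A ring opens and a ring closes in the first reaction; the second reaction has no ring at either end. In the first, a hydrogen passes from one oxygen to another; in the second, every hydrogen stays on the atom that held it at the start. The first ends with no formal charges, the second with a pair of them.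

Read as a pair, one or more of the bonds that form or break in the first reaction end at a hydrogen atom, in the second reaction none does; both start from one molecule and end as one; the two are paired because their electronic barriers lie within 5.0 kcal/mol, their heavy atoms within three, they share no molecule and are not of one class.

Six bonds change in the aziridine and four in the diene, counting those that change order alone. All barriers here stand at ωB97M-V/def2-TZVP on geometries from B3LYP-D3(BJ)/def2-SVP in the gas phase; each barrier is counted from the minimum at the reactant end of the path. Temperature 298.15 K; zero-point and thermal terms from a frequency calculation at B3LYP-D3(BJ)/def2-SVP. The aziridine with its formyl group is up for inspection, then the acetyl diene. From electronic energy to free energy, the first reaction's barrier in kcal/mol reads 65.3 (electronic energy), 61.0 (zero-point energy added), 60.8 (enthalpy), 61.7 (free energy, harmonic, 1 atm), 61.4 (free energy, low modes after Grimme, 1 M). The barrier of the second reaction, kind by kind, in kcal/mol: 68.7 (electronic energy), 66.1 (with zero-point energy), 66.0 (enthalpy), 66.5 (free energy, harmonic, 1 atm), 66.1 (free energy, low modes after Grimme, 1 M).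

Look again at the left-hand sides: each drawing has one molecule there. From 1 atm to 1 M neither free-energy barrier moves: in each reaction one species becomes one saddle point. The low modes' treatment after Grimme moves the first reaction's barrier by -0.3 and the second's by -0.4 kcal/mol in the last step, apart from the standard state. In electronic energy the second reaction's barrier is the higher by 3.4 kcal/mol, in free energy (low modes after Grimme, 1 M) by 4.7 kcal/mol: the gap has grown by 1.3 kcal/mol. Zero-point energy changes the first reaction's barrier less the second's by -1.7, the step to enthalpy by -0.1, the step to free energy by +0.4 and the last step by +0.1 kcal/mol: -1.3 kcal/mol in all, from -3.4 kcal/mol in electronic energy to -4.7 kcal/mol in free energy (low modes after Grimme, 1 M); a plus raises the first reaction's barrier against the second's. No other step moves the gap as far as zero-point energy does; in 74 of every 100 pairs of this kind (a hydrogen at the changing bonds in one reaction alone; both from one molecule to one) drawn as this one is, computed alike, in which one step leads at all, the same step leads. With zero-point energy the first reaction's barrier changes by -4.3 and the second reaction's by -2.6 kcal/mol: the lower step, by 1.7 kcal/mol, is the first reaction's.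

The bond O8-H8, which breaks, sits on the ring carbon C14 of the aziridine as drawn, next to the ring nitrogen and the nitrogen with the formyl group. The first reaction has twelve modes above 2,500 cm-1 in the reactant and eleven at the saddle point; the second has eight and eight; in both the first count equals the number of bonds to hydrogen atoms; the first reaction has one such mode fewer at its saddle point and one bond to hydrogen that breaks, O8-H8; the second reaction has none fewer and none that breaks.

Hydrogens sit on carbon, nitrogen and oxygen in the aziridine and on carbon and oxygen in the diene, and with their stretches sorted from everything else, the modes above 2,500 cm-1 move the first reaction's barrier by -5.4 and the second's by -0.7 kcal/mol: the first reaction's part is the lower by 4.7 kcal/mol; all other modes together move the first's by +1.1 and the second's by -1.9 kcal/mol.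

The pair here is one ring that opens with a hydrogen on the move and one open chain whose hydrogens keep their atoms. In this pair, as in 79 of 100 of its kind, the lower zero-point step is that of the reaction with a hydrogen among the atoms whose bonds form or break; here every pair of the kind is counted, whichever step leads, and only the two zero-point steps are compared. The modes above 2,500 cm-1 are the stretches of the bonds to hydrogen; in the first reaction the hydrogen whose bond breaks has no such stretch at the saddle point, and that stretch's zero-point energy comes off the barrier; the modes above 2,500 cm-1 put 4.7 kcal/mol between the two zero-point steps, and all other modes together take back 3.0 kcal/mol of it.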